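Student: How does this alcohol add to the carbonyl oxide, and how does the path run from one side of the step to the other?

Tutor: Let us start at the reactant end of the path, with the two molecules as drawn: `C1CCC[C:9](=[O+:7][O-:8])CC1.FC(F)C[OH:5]>>FC(F)C[O:5][C:9]1([O:7][OH:8])CCCCCC1`. The step drawn here, read from left to right, is an addition of the O-H bond of a single water or alcohol molecule across a carbonyl oxide, computed in the gas phase.

Take the molecule on the left of the plus sign. It carries a ring of seven carbon atoms. C9 is the ring carbon that bears the oxygens: it is double-bonded to O7, which has a formal plus charge, and O7 is singly bonded to O8, which has a formal minus charge. The partner is an alcohol: O5 holds H5 and is bonded to a methylene carbon, and the next carbon along bears two fluorine atoms.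

Now compare the two sides of the drawing. C9-O5 forms as a new bond, O8-H5 forms as a new bond, and O5-H5 breaks. C9-O7 drops to a single bond. So H5 moves from O5 to O8. In the structure on the right, C9 carries O5, O7 and two ring neighbours, and O8 carries the former H5.

For the numbers that come, here the level is B3LYP-D3(BJ)/def2-SVP in the gas phase, energies are told in electronic energy and a barrier is measured from the complex of the two partners, save where something else is named. In the same way, by bond order is meant the Wiberg bond order in the IAO basis, by charge the IAO charge.

Now look at C9-O5, O8-H5 and O5-H5 on the climb. At 25% of the stretch of the path in which the bonds change, the electronic energy at B3LYP-D3(BJ)/def2-SVP in the gas phase is 10.2 kcal/mol above the complex of the two partners, with C9-O5 at 2.14 Å (bond order 0.23), O8-H5 at 1.35 Å (0.34), O5-H5 at 1.11 Å (0.55).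

Where does the transition state lie? The transition state lies at 28% of the stretch of the path in which the bonds change. How high does it stand? The calculation gives a 10.4 kcal/mol barrier at B3LYP-D3(BJ)/def2-SVP in the gas phase, in electronic energy, above the complex of the two partners. Beside it stands a 9.9 kcal/mol barrier at ωB97M-V/def2-TZVP//B3LYP-D3(BJ)/def2-SVP in the gas phase, in electronic energy, above the complex of the two partners.

How far have the three bonds come at that point, on average? At the transition state the three forming and breaking bonds stand, on average, at 33% of their change in bond order; under 40% counts as early and over 60% as late, so it is early; the per cent of the stretch measures something else, the place on the way.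

Do O8-H5 and O5-H5 change together or one after the other? Along the path O8-H5 and O5-H5 change together. And where is each of the three bonds half changed? O5-H5 is half changed at 32% of the stretch of the path in which the bonds change, O8-H5 is half changed at 31% of that stretch, and C9-O5 is half changed at 41% of that stretch. The path has a single stage.

Look once more at C9-O5, O8-H5 and O5-H5, now on the other side of the transition state. At 99% of the stretch of the path in which the bonds change, the electronic energy at B3LYP-D3(BJ)/def2-SVP in the gas phase is 15.8 kcal/mol below the complex of the two partners, with C9-O5 at 1.47 Å (bond order 0.88), O8-H5 at 0.98 Å (0.81), O5-H5 at 1.90 Å (0.06). From the point at 99% of that stretch the energy has 5.8 kcal/mol yet to fall to the minimum at the product end of the path. The step as a whole has a -21.6 kcal/mol reaction energy at B3LYP-D3(BJ)/def2-SVP in the gas phase, in electronic energy, between the minima at the two ends of the path.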